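The forecaster could see the structures of the step, the bonds that change, the level and the medium. It could see no number of the calculation.

The step as drawn is `COC(=O)[C@:5]12CC(C)(C)[C@H:7]([CH:3]=[CH:2]1)[O:1][C:9]2=O>>COC(=O)[C:5]1=[CH:2][CH:3]=[CH:7]C(C)(C)C1.O=[C:9]=[O:1]`. The step drawn here, read from left to right, is a retro-Diels-Alder loss of carbon dioxide from the bicyclic adduct of a 2-pyrone and an alkene.

What do the structures show? C5 is a quaternary carbon: it carries the ester group and is bonded to C2, to a methylene carbon and to C9. C9 is the carbonyl carbon of the lactone bridge. O1 is the ring oxygen of that bridge and is bonded to C7. The bridge therefore links C5 to C7 through C9 and O1. C7 is bonded to C3 and to the carbon with the two methyl groups, and a methylene carbon joins that carbon to C5. C2 and C3 share the one carbon-carbon double bond of the ring.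

Which bonds have to change? Two bonds break, C5-C9 and C7-O1. As drawn, C5-C2 and C3-C7 rise to double bonds and C2-C3 drops to a single bond. O1-C9 rises to a double bond in the departing molecule. The ring stays behind as the diene `COC(=O)C1=CC=CC(C)(C)C1`, and the bridge leaves as `O=C=O`.

How high should the barrier be? The forecaster reasoned that the carbon with the two methyl groups would keep the product a cyclohexadiene. It reasoned that the driving force would then have to come from opening the bicyclic frame and from liberating a small gas molecule. The forecaster concluded that this would set the height of the barrier.

How long should the two breaking bonds be at the saddle? The forecaster expected both to be stretched, since the diene should be only partly formed and the departing fragment should not yet be linear. It reasoned that C7-O1 would stretch readily, being a carbon-oxygen single bond on an allylic carbon. The forecaster judged C5-C9 to be the stiffer bond. C7-O1 should then be the longer of the two, and C5-C9 should be slightly shorter.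

Where on the path should the transition state lie? The forecaster expected it roughly midway between the reactant and the separated products.

The calculation takes over from here. The level is ωB97M-V/def2-TZVP//B3LYP-D3(BJ)/def2-SVP in the gas phase and the energies are given in free energy (low modes after Grimme, 1 atm), unless something else is named; a barrier is counted from the minimum at the reactant end of the path. For this step the calculation finds a 33.5 kcal/mol barrier in free energy (low modes after Grimme, 1 atm) above the minimum at the reactant end of the path at ωB97M-V/def2-TZVP//B3LYP-D3(BJ)/def2-SVP in the gas phase. The blind forecast of 33.0 kcal/mol for the barrier in free energy (low modes after Grimme, 1 atm) above the minimum at the reactant end of the path at ωB97M-V/def2-TZVP//B3LYP-D3(BJ)/def2-SVP in the gas phase was 0.5 kcal/mol too low, which counts as a hit. The step as a whole comes to a reaction energy of -14.3 kcal/mol in free energy (low modes after Grimme, 1 atm) between the minima at the two ends of the path at ωB97M-V/def2-TZVP//B3LYP-D3(BJ)/def2-SVP in the gas phase.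

What does the saddle point look like? The optimised structure is s-cis: the non-reacting carbonyl group on C5 has its oxygen on the same side of its bond to C5 as the forming double bond C5-C2. It carries a single imaginary frequency of 536i cm-1.

How long are the breaking bonds? The path begins with C5-C9 measuring 1.54 Å at the reactant end of the path and arrives at C5-C9 measuring 1.85 Å at the transition state. The forecast of 2.08 Å for C5-C9 was 0.23 Å too long. The carbon-oxygen bond of the bridge starts from C7-O1 measuring 1.45 Å at the reactant end of the path and reaches C7-O1 measuring 2.14 Å at the transition state. The forecast of 2.22 Å for C7-O1 was 0.08 Å too long, which counts as a hit.

How far have the bonds come? The charges are IAO charges and the bond orders are of Wiberg's kind, in the IAO basis, at B3LYP-D3(BJ)/def2-SVP. The saddle point has a bond order of 0.53 for C5-C9 at the transition state and a bond order of 0.28 for C7-O1. The ring carries a bond order of 1.24 for C5-C2, a bond order of 1.48 for C2-C3 and a bond order of 1.40 for C3-C7. The bridge shows a bond order of 1.52 for O1-C9. C9 carries 0.52 e on C9 at the reactant end of the path and 0.54 e on C9 at the transition state. O1 carries -0.33 e on O1 at the reactant end of the path and -0.43 e on O1 at the transition state.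

How does the motion run along the path? The path has a single stage, and along the path C7-O1 changes before C5-C9. C5-C9 makes up 70% of the stretching of the two breaking bonds in the imaginary mode, and C7-O1 makes up 30% of the stretching of the two breaking bonds in the imaginary mode. The calculation reports a synchronicity of 0.75 at the transition state. C5-C9 has covered 41% of the way to its product bond order at the transition state, and C7-O1 has covered 68% of the way to its product bond order. On average the two breaking bonds stand at 55% of their change in bond order. The blind forecast that the transition state would be central holds: the transition state is central.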